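Student: In this rearrangement, what happens to the bonds on the way from the open chain to the ring, and how high is the climb?

Start at the reactant end of the path, with every bond still as drawn. The reactant is `C=[C:9](N[CH:1]=[O:8])[C:2](C)=O`. C9 is the substituted carbon of a terminal alkene. It carries two groups: the acetyl group, attached through its carbonyl carbon C2, and a nitrogen, which in turn carries the formyl group made of C1 and O8. The product is `C=[C:9]1N[CH:1]1[O:8][C:2](C)=O`. Here C9, the nitrogen and C1 make a ring of three atoms, the alkene stays outside that ring, and O8 now links C1 to C2, so the acetyl group has become part of an acetate ester.

Reading one structure against the other gives the list of changes. C9-C1 forms and closes the small ring. C2-O8 forms. C2-C9 breaks. C1-O8 drops to a single bond. The acetyl carbon thus leaves C9 and arrives at O8, while C1 takes its place on C9. At the transition state the reacting atoms C9, C1, O8 and C2 form a ring of four atoms.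

That leaves several questions open. Does the acetyl group let go of C9 while C1 is bonding to it, or at another time? Where on the path does the transition state lie? How high is the barrier? Is there one stage or are there several?

Two conventions are needed to follow the path. For the bonds, by bond order is meant the Wiberg bond order in the IAO basis, by charge the IAO charge. For the energies, energies are given in electronic energy at B3LYP-D3(BJ)/def2-SVP in the gas phase, unless something else is named, and a barrier is counted from the minimum at the reactant end of the path.

Now walk along the path and look at the four reacting atoms at a point on the reactant side of the summit. How close has C1 come to C9, how close has O8 come to C2, and what is left of the bond that holds the acetyl group? In the calculation, at 25% of the stretch of the path in which the bonds change the electronic energy at B3LYP-D3(BJ)/def2-SVP in the gas phase is 62.5 kcal/mol above the minimum at the reactant end of the path, with C9-C1 at 1.90 Å (bond order 0.16), C2-O8 at 2.02 Å (0.13), C2-C9 at 1.72 Å (0.79).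

The next thing to ask is where the summit lies. According to the computed path, the transition state comes at 51% of the stretch of the path in which the bonds change, and judged by how far the bond changes have come, the transition state is central. As for its overall form, the path runs in one stage.

Its height comes next. The path's own summit corresponds to a barrier in electronic energy above the minimum at the reactant end of the path at B3LYP-D3(BJ)/def2-SVP in the gas phase that comes to 92.2 kcal/mol. A single-point energy on the same geometries yields a barrier in electronic energy above the minimum at the reactant end of the path at ωB97M-V/def2-TZVP//B3LYP-D3(BJ)/def2-SVP in the gas phase that comes to 91.1 kcal/mol.

Go on to the product side of the summit and look at the same three distances again. What has become of the link between C2 and C9, and how do the two new bonds stand? There, at 73% of the stretch of the path in which the bonds change the electronic energy at B3LYP-D3(BJ)/def2-SVP in the gas phase is 72.5 kcal/mol above the minimum at the reactant end of the path, with C9-C1 at 1.51 Å (bond order 0.89), C2-O8 at 1.61 Å (0.72), C2-C9 at 2.20 Å (0.10).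

One question remains, the one about C9, which gives up one carbon partner and takes on another. On the timing of these two events, along the path C2-C9 and C9-C1 change together.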